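The ring of atoms in which the bonds change is the carbocycle of the reactant: `C[CH:4]1[C:5](=O)[CH2:8][C:1]1=O>>C[CH:4]=[C:5]=O.O=[C:1]=[CH2:8]`. Sorted by what happens to the bonds, this step stands with steps that start from one molecule, from two public data sets, recomputed at one level, in which likewise two carbon-carbon bonds break and two carbon-carbon single bonds become double bonds. The class takes in which changing bonds share an atom and leaves out all else in a structure; in size the members go up to 10 non-hydrogen atoms. The reactant is a cyclobutanedione, a four-membered ring of carbon atoms with the sequence C4, C5, C8, C1 and back to C4. C5 and C1 each carry a ketone oxygen, and each of them is bonded to both C4 and C8. C4 bears a methyl group and one hydrogen, and C8 is a methylene carbon with two hydrogens. Apart from the two oxygens, the methyl group is the one substituent on the ring. C4-C1 breaks and C8-C5 breaks; these two ring bonds share no atom. C4-C5 rises to a double bond, and C8-C1 rises to a double bond. At the saddle point the reacting atoms form a ring of four atoms. Two molecules result, each with a central carbon that has two double bonds: methylketene, `C[CH:4]=[C:5]=O`, in which C5 carries the oxygen and C4 the methyl group and one hydrogen, and ketene, `[CH2:8]=[C:1]=O`, in which C1 carries the oxygen and C8 its two hydrogens. The two barriers told here count from the minimum at the reactant end of the path; in this class one molecule passes through the saddle point; all at B3LYP-D3(BJ)/def2-SVP in the gas phase, the geometries and harmonic frequencies too. At absolute zero the vibrations still hold energy, the zero-point energy; its change up to the saddle point corrects the electronic barrier. A correction of -1.9 kcal/mol leads from this step's barrier of 41.4 kcal/mol in electronic energy to 39.5 kcal/mol with zero-point energy. 63 steps counted for the class: a median correction of -3.1 kcal/mol, four in five between -4.4 kcal/mol and -2.0 kcal/mol; this step's correction lies over that range. With 3.1 kcal/mol taken off, the electronic barrier met the barrier with zero-point energy within 1.3 kcal/mol in at least four of five counted steps; the same serves for a further step of the class. On this step the rule predicts 38.3 kcal/mol, the calculation finds 39.5 kcal/mol, 1.2 kcal/mol away, inside the margin; the margin is the greater distance from the median to an end of the range, so a step past the end nearer the median may still fall inside it.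

How often such an estimate holds was counted on some computed cases of the class; for further cases it may hold less often.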